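`COc1ccccc1[CH2:8][CH2:1][S@@:4](C)=[O:7]>>COc1ccccc1[CH:8]=[CH2:1].C[S:4][OH:7]`

`CC(=O)N(C)[CH2:8][CH2:1][S@:4](C)=[O:7]>>CC(=O)N(C)[CH:8]=[CH2:1].C[S:4][OH:7]`

Read from left to right, both reactions drawn here are of one class: each is a sulfoxide syn elimination.

Both reactions keep the same working end: a two-carbon chain, C8 bonded to C1, with C1 bonded to S4 of a methyl sulfoxide. S4 carries a methyl group and the oxygen O7, and H8 is one of the hydrogens on C8. The sulfoxide oxygen picks up H8 from C8. H8-O7 forms, H8-C8 breaks and C1-S4 breaks, C8-C1 rises to a double bond, and S4-O7 drops to a single bond. The sulfur leaves with its methyl group and O7 as methanesulfenic acid, the same small product in both reactions.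

The one change is the group on C8, the carbon that gives up H8: it stands directly on an atom with a bond breaking. In the 2-methoxyphenyl member that group is a benzene ring bonded to C8 through a ring carbon, with a methoxy group on the neighbouring ring carbon. In the acetyl(methyl)amino member it is a nitrogen bonded directly to C8, and that nitrogen also carries a methyl group and an acetyl group. The other product is an alkene with the changed group still on C8: a styrene for the 2-methoxyphenyl member, a vinyl amide for the acetyl(methyl)amino member.

A barrier means, for both members, the height above the reactant at its lowest located minimum; each structure is optimised at B3LYP-D3(BJ)/def2-SVP, and the harmonic frequencies are computed on it at the same level; the barriers are given at B3LYP-D3(BJ)/def2-SVP, in the gas phase, all of them; a gap is called only where it is larger than 1.0 kcal/mol; the free energies are for 298.15 K, each molecule taken as an ideal gas at 1 atm.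

In electronic energy, the 2-methoxyphenyl member has a barrier of 25.2 kcal/mol and the acetyl(methyl)amino member one of 29.3 kcal/mol; the 2-methoxyphenyl member's is the lower by 4.1 kcal/mol.

For the 2-methoxyphenyl member the barrier in free energy is 20.8 kcal/mol, for the acetyl(methyl)amino member it is 24.9 kcal/mol; between the two lies a gap of 4.1 kcal/mol, the 2-methoxyphenyl member being the lower.

Going from electronic energy to free energy, the barrier of the 2-methoxyphenyl member moves by -4.4 kcal/mol, that of the acetyl(methyl)amino member by -4.4 kcal/mol; the gap, the acetyl(methyl)amino member's barrier less the 2-methoxyphenyl member's, stays at +4.1 kcal/mol: unchanged to the tenth.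

For the 71 pairs counted in this class, which 85 reactions make up, 4.3 kcal/mol is the median size of a barrier's move and 0.6 kcal/mol that of a gap's; eight of ten gaps move by 1.4 kcal/mol or less; 41 of the pairs have a gap that is called in electronic energy: in free energy the order is kept in 33 of these, turned round in none and too close to call in 8; this pair is one of those counted.

As for a further pair of this class, take the gap in electronic energy as the estimate of the gap in free energy, usually to within 1.4 kcal/mol; a barrier by itself moves by 4.3 kcal/mol in the median, at least twice as far as a gap (0.6 kcal/mol); none of these numbers says how accurate the harmonic treatment is.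

This pair's own move of the gap, 0.0 kcal/mol, lies within the 1.4 kcal/mol that covers eight cases of ten; the 2-methoxyphenyl member has the lower barrier in electronic energy and in free energy alike: the order holds.

How often such an estimate holds was counted on some computed cases of the class; for further cases it may hold less often.

With the geometries unchanged, a better level, ωB97M-V/def2-TZVP, gives electronic barriers of 36.6 kcal/mol for the 2-methoxyphenyl member and 42.4 kcal/mol for the acetyl(methyl)amino member.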